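A: Look at the groups along the carbon chain in `C[C:3](=O)[O:6]/[C:1](C)=[C:5](/C(F)F)[C:8](C(F)(F)F)=[O:7]>>C[C:3](=O)[O:7]/[C:8](C(F)(F)F)=[C:5](/C(F)F)[C:1](C)=[O:6]`: a methyl group on C1, a difluoromethyl group on C5, a trifluoromethyl group on C8.

B: And the oxygens?

A: O6 is bonded to C1 and to C3, the carbonyl carbon of an acetyl group, which carries a methyl group and a doubly bonded oxygen of its own. O7 is the ketone oxygen on C8.

B: What links those two oxygens?

A: The chain O6, C1, C5, C8, O7. C1 and C5 share the double bond of the reactant, and C5 is singly bonded to C8. O6 and C8 stand cis across that double bond.

B: And what does the product show at the same atoms?

A: The acetyl group stands on O7 now. O6 has become a ketone oxygen on C1, which keeps its methyl group. The double bond of the chain joins C8 and C5.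

B: So the carbon skeleton stays as it was?

A: Yes. C1, C5 and C8 keep their methyl, difluoromethyl and trifluoromethyl groups, and the acetyl group is the one fragment that changes its point of attachment. The two ends of the chain swap roles: C8 is a ketone carbon in the reactant and an enol ester carbon in the product, and C1 goes the opposite way.

B: How high is the saddle point of that transfer?

A: Energies are electronic, at B3LYP-D3(BJ)/def2-SVP; the barrier is counted from the minimum at the reactant end of the path; each number in a solvent rests on single points at the gas-phase geometries and is set against the gas phase; 0.5 kcal/mol or less counts as about the same. The calculation gives this acetyl transfer a barrier of 11.1 kcal/mol in the gas phase.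

B: In the conductor-like model acetonitrile raises the barrier by 0.7 kcal/mol and toluene raises it by 0.4 kcal/mol: the second counts as about the same as in the gas phase.

A: In SMD acetonitrile raises the barrier by 0.3 kcal/mol and toluene leaves it unchanged to the tenth of a kcal/mol: both count as about the same as in the gas phase.

B: Which of the two continuum models is used, the conductor-like one or SMD, moves the barrier by no more than 0.5 kcal/mol for either solvent.

A: The charges are IAO charges. The labelled atoms are the acetyl carbon C3, the oxygens O6 and O7, and the chain carbons C1, C5 and C8: O7-C3 forms, O6-C3 breaks, C8-C5 rises to a double bond, C1-O6 rises to a double bond, O7-C8 drops to a single bond and C5-C1 drops to a single bond.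

B: Signs aside, the labelled atoms bear about as much charge at the transition state as at the reactant end of the path.

A: In every 100 steps computed alike whose labelled atoms bear about as much charge, signs aside, at the transition state, acetonitrile in the conductor-like model lowers the barrier in 48, raises it in 17 and leaves it about the same in 35: this step belongs to the 17 with the higher barrier; in SMD acetonitrile leaves this step's barrier about the same.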